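`CC(=O)[CH:7]=[N+:4]=[N-:1].Fc1ccccc1C[C:5]#[CH:8]`

Five atoms make up the ring in which the bonds change: C7, N4 and N1 of the diazo compound, and C5 and C8 of the alkyne. The step as drawn is `CC(=O)[CH:7]=[N+:4]=[N-:1].Fc1ccccc1C[C:5]#[CH:8]>>CC(=O)[C@H:7]1[N:4]=[N:1][CH:8]=[C:5]1Cc1ccccc1F`. The step drawn here, read from left to right, is a 1,3-dipolar cycloaddition of a diazo compound to an alkyne. On the left, C7 carries a hydrogen and a carbonyl group that bears a methyl group, and it is doubly bonded to N4, which has the formal positive charge; N4 is doubly bonded in turn to the terminal N1, which has the formal negative charge. In the alkyne, C5 carries the methylene group that links it to the benzene ring, whose fluorine stands on the adjacent ring carbon, and the triple bond C5-C8 ends in C8, which carries a hydrogen. On the right, the five atoms stand in one ring. Two bonds form, C7-C5 and N1-C8, and these close the ring. C7-N4 drops to a single bond, and C5-C8 is drawn as a double bond in the product. The non-reacting carbonyl group on C7 is s-trans in the transition state: its oxygen lies on the side of its bond to C7 away from the double bond C7-N4. What the drawing leaves open lies on the path itself. Energies are given in electronic energy at B3LYP-D3(BJ)/def2-SVP in the gas phase and a barrier is counted from the complex of the two partners, unless something else is named. Throughout, the bond orders are of Wiberg's kind, in the IAO basis.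

The atoms to watch are the pairs C7 with C5 and N1 with C8. In the calculation, 3% of the way along the stretch of the path in which the bonds change, the electronic energy at B3LYP-D3(BJ)/def2-SVP in the gas phase lies 13.0 kcal/mol above the complex of the two partners; C7-C5 measures 2.64 Å (bond order 0.06), N1-C8 measures 2.49 Å (0.07). Where does the transition state lie on this stretch? The transition state lies at 34% of the stretch of the path in which the bonds change. How far have the bond changes come there? Judged by how far the bond changes have come at the transition state, 28% on average (under 40% early, over 60% late), the transition state is early; the per cent of the stretch says where it lies on the way, which is another measure. Which of the two new bonds stands further on at that point? At the transition state, N1-C8 and C7-C5 are about equally far along. How high does the transition state stand? The calculation gives a barrier that comes to 21.8 kcal/mol in electronic energy above the complex of the two partners at B3LYP-D3(BJ)/def2-SVP in the gas phase. Next to it stands a barrier that comes to 24.5 kcal/mol in electronic energy above the complex of the two partners at ωB97M-V/def2-TZVP//B3LYP-D3(BJ)/def2-SVP in the gas phase. Do C7-C5 and N1-C8 change together, or one after the other? Along the path C7-C5 and N1-C8 change together. C7-C5 has made half of its change by 50% of the stretch of the path in which the bonds change, and N1-C8 has made half of its change by 51% of that stretch. The path runs in one stage.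

The atoms to return to are again C7 with C5 and N1 with C8. Then, 98% of the way along the stretch of the path in which the bonds change, the electronic energy at B3LYP-D3(BJ)/def2-SVP in the gas phase lies 32.1 kcal/mol below the complex of the two partners; C7-C5 measures 1.57 Å (bond order 0.95), N1-C8 measures 1.53 Å (1.04). From the point at 98% of that stretch the energy has 8.2 kcal/mol yet to fall to the minimum at the product end of the path. The step as computed has a reaction energy that comes to -40.3 kcal/mol in electronic energy between the minima at the two ends of the path at B3LYP-D3(BJ)/def2-SVP in the gas phase.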